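The forecaster could see the drawn structures, the bonds that change, the level and the medium; the numbers of the calculation stayed hidden from it. The reaction as drawn is `C[S:7]Cc1ccccc1Cl.CO[CH2:9][Br:2]>>CO[CH2:9][S@@+:7](C)Cc1ccccc1Cl.[Br-:2]`.

As drawn, from left to right, this step is a bimolecular alkylation of a sulfide by an alkyl halide to a sulfonium salt.

Partner A is `C[S:7]Cc1ccccc1Cl`, which bears S7, and partner B is `CO[CH2:9][Br:2]`, which bears Br2 and C9. In partner A, S7 carries a methyl group and a benzylic methylene, and that methylene leads to a benzene ring with a chlorine on the neighbouring ring carbon. In partner B, C9 is a methylene carbon joined to Br2 and to the oxygen of a methoxy group. Both partners are neutral as drawn, and the products are a sulfonium cation and a bromide anion. S7-C9 forms and C9-Br2 breaks.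

What might the structures alone suggest about the transition state? The forecaster reasoned that a lone pair on the oxygen beside C9 would donate into the empty orbital developing at that carbon as bromide left. It expected a cation-like transition state. The forecaster argued that C9 would then need little help from the incoming sulfur. The forecaster expected C9-Br2 to be stretched well beyond its normal length while S7 stayed far from C9.

And what of the nucleophile and the barrier? The forecaster judged that the ring would be out of conjugation with the sulfur lone pair. It thought the chlorine would only slightly reduce the donating power of S7. It reasoned that soft sulfur would suit a soft carbon centre of this kind. The forecaster expected substrates of this sort to react readily with soft nucleophiles. It expected a barrier lower than for an unactivated primary alkyl bromide. The forecaster concluded that the transition state would be early. It guessed a value for the barrier above the complex and a length for each of the two bonds.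

What sort of point lies between the two ends of the path? The calculation locates a saddle point with a single imaginary frequency of 158i cm-1. Of the stretching of the two forming and breaking bonds in the imaginary mode, S7-C9 makes up 55%. The path runs in two stages through a single transition state, with no minimum between them.

How long is the bond to sulfur at that point? The optimised structure has S7-C9 measuring 2.68 Å at the transition state. The forecast of 2.50 Å for S7-C9 was 0.18 Å too short. The sulfonium product then carries S7-C9 measuring 1.89 Å at the product end of the path.

Now the bond to bromine. The reactant side supplies the reference, C9-Br2 measuring 2.07 Å at the reactant end of the path. Against that stands C9-Br2 measuring 2.79 Å at the transition state. The forecast of 2.42 Å for C9-Br2 was 0.37 Å too short.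

Charges are IAO charges and bond orders are Wiberg bond orders in the IAO basis, at B3LYP-D3(BJ)/ma-def2-SVP (with p functions on hydrogen). How far have the two bonds come? The computed structure has S7-C9 with a bond order of 0.26 at the transition state and C9-Br2 with a bond order of 0.25. S7-C9 has covered 29% of the way to its product bond order, and C9-Br2 has covered 72% of the way to its product bond order. The two forming and breaking bonds have made 50% of their change in bond order on average. The blind forecast that the transition state would be early does not hold: the saddle point is central. At the transition state, S7-C9 is less advanced than C9-Br2.

How is charge shared out between the partners? The sulfur atom shows 0.04 e on S7 at the reactant end of the path and 0.19 e on S7 at the transition state. The bromine atom shows -0.24 e on Br2 at the reactant end of the path and -0.80 e on Br2 at the transition state. Partner A has given up 0.21 e of charge at the transition state, and partner B has taken up 0.21 e of charge at the transition state.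

Which pairing of frontier orbitals lies closer? The gap from the HOMO of partner B to the LUMO of partner A at B3LYP-D3(BJ)/ma-def2-SVP (with p functions on hydrogen), 6.7 eV, is larger than the gap from the HOMO of partner A to the LUMO of partner B at B3LYP-D3(BJ)/ma-def2-SVP (with p functions on hydrogen), 5.5 eV.

What does it cost to bring the partners into this shape? Energies are given in free energy (low modes after Grimme, 1 atm) at ωB97M-V/def2-TZVP//B3LYP-D3(BJ)/ma-def2-SVP (with p functions on hydrogen) in a conductor-like polarizable continuum model of acetonitrile, unless something else is named, and a barrier is counted from the complex of the two partners; the geometries were optimised in that medium too. The two distortions stand side by side here: the electronic distortion energy of partner B at B3LYP-D3(BJ)/ma-def2-SVP (with p functions on hydrogen) in a conductor-like polarizable continuum model of acetonitrile, 11.9 kcal/mol, is larger than that of partner A, 0.8 kcal/mol. Against the distortion stands the attraction of the two deformed partners. The 0.8 kcal/mol of electronic energy to distort partner A, the 11.9 kcal/mol of electronic energy to distort partner B and the electronic interaction energy of -9.9 kcal/mol between them add up to the barrier of 2.8 kcal/mol in electronic energy above the separated molecules at B3LYP-D3(BJ)/ma-def2-SVP (with p functions on hydrogen) in a conductor-like polarizable continuum model of acetonitrile.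

Where does the step end relative to where it began? For the full step, the calculation arrives at a reaction energy in free energy (low modes after Grimme, 1 atm) between the minima at the two ends of the path at ωB97M-V/def2-TZVP//B3LYP-D3(BJ)/ma-def2-SVP (with p functions on hydrogen) in a conductor-like polarizable continuum model of acetonitrile that comes to -3.1 kcal/mol.

How high is the climb from the complex of the two partners? The calculation gives a barrier of 10.6 kcal/mol in free energy (low modes after Grimme, 1 atm) above the complex of the two partners at ωB97M-V/def2-TZVP//B3LYP-D3(BJ)/ma-def2-SVP (with p functions on hydrogen) in a conductor-like polarizable continuum model of acetonitrile. The blind forecast of 12.5 kcal/mol for the barrier in free energy (low modes after Grimme, 1 atm) above the complex of the two partners at ωB97M-V/def2-TZVP//B3LYP-D3(BJ)/ma-def2-SVP (with p functions on hydrogen) in a conductor-like polarizable continuum model of acetonitrile was 1.9 kcal/mol too high, which counts as a hit.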